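`Cl[C:9][CH2:8]Cc1ccccc1`

On the left of the drawing, C9 has two neighbours, a chlorine atom and C8. C8 carries two hydrogens, one of them the named H8, and a benzyl group, whose methylene carbon links C8 to a phenyl ring. The step as drawn is `Cl[C:9][CH2:8]Cc1ccccc1>>Cl/[CH:9]=[CH:8]\Cc1ccccc1`. As drawn, from left to right, this step is a 1,2-shift of hydrogen in a singlet carbene.

The reactant, `Cl[C:9][CH2:8]Cc1ccccc1`, is a carbene: its divalent carbon C9 holds the chlorine atom and the chain that begins at C8. The product, `Cl/[CH:9]=[CH:8]\Cc1ccccc1`, is a chloroalkene with the same atoms as the reactant. The H8-C9 bond is new on the product side, and the H8-C8 bond is gone: H8 passes from C8 to C9. C8-C9, drawn single in the reactant, rises to a double bond. In the product, C9 has three neighbours: chlorine, the former H8 and C8. C8 also has three: C9, its remaining hydrogen and the methylene carbon of the benzyl group. The double bond is drawn with the chlorine atom and the benzyl group on the same side.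

The energies are electronic, in the gas phase; by reaction energy is meant the difference between the reactant and the product, each at its lowest located minimum; both levels are run on one set of geometries, from B3LYP-D3(BJ)/def2-SVP. From M06-2X/def2-TZVP to ωB97M-V/def2-TZVP this step's reaction energy goes from -61.2 kcal/mol to -58.8 kcal/mol: the reaction energy shifts by +2.4 kcal/mol. In this class, with 117 steps counted, the median shift is +2.5 kcal/mol and eight of ten fall between +1.8 kcal/mol and +3.1 kcal/mol; this step is among those counted and lies inside that span. As to a further step of the class, its reaction energy at M06-2X/def2-TZVP plus 2.5 kcal/mol stands for the one at ωB97M-V/def2-TZVP; the margin is 0.7 kcal/mol (how far the span above reaches from its median); it is the shift's spread that the margin measures: how near either level comes to the true value is another matter. This step by the rule: -61.2 kcal/mol plus 2.5 kcal/mol comes to -58.7 kcal/mol, against -58.8 kcal/mol at ωB97M-V/def2-TZVP, 0.1 kcal/mol away, inside the margin.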